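Reading the groups off `C[Si](C)(C)O[C:4]1=[C:1](C)[CH2:7][CH:5]=[CH:3][CH2:8]1>>C[Si](C)(C)O[c:4]1[c:1](C)[cH:7][cH:5][cH:3][cH:8]1.[H][H]`: C4 carries a trimethylsilyloxy group, C1 carries a methyl group, and these two ring carbons share the double bond C4-C1. As drawn, from left to right, this step is a loss of dihydrogen from a cyclohexa-1,4-diene to an arene.

The reactant has a six-membered carbon ring. Going round it gives C4, C1, C7, C5, C3, C8 and back to C4. C7 and C8 are the two methylene carbons of the ring, each with two hydrogens; C7 stands next to the methyl-bearing C1, and C8 stands next to the oxygen-bearing C4. The other double bond is C5-C3, and each of its carbons bears one hydrogen. The silicon carries three methyl groups and is tied to the ring through the oxygen on C4; neither silicon nor oxygen is among the atoms whose bonds change.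

One hydrogen goes from each methylene carbon: C7-H7 breaks and C8-H8 breaks. H7 and H8 are joined in the one new bond, H8-H7, which makes a free dihydrogen molecule. Inside the ring, C8-C4, C8-C3, C1-C7 and C7-C5 are drawn as single bonds in the reactant, and each gains double-bond character. C4-C1 and C5-C3, drawn as double bonds in the reactant, become ring bonds of the arene. New in the product is the arene ring itself, with C7 and C8 each now bearing one hydrogen; dihydrogen is the other product.

The geometries come from B3LYP-D3(BJ)/def2-SVP; the barriers, electronic energies in the gas phase, count from the reactant at its lowest located minimum. At B3LYP/def2-SVP this step's barrier is 49.8 kcal/mol, at B3LYP-D3(BJ)/def2-SVP 47.5 kcal/mol: a move by -2.3 kcal/mol. For that change the class's median is -2.3 kcal/mol over 73 steps computed alike; eight of ten lie between -2.5 kcal/mol and -1.8 kcal/mol; this step lies inside that span. A next step of this class computed alike: its barrier at B3LYP/def2-SVP plus the class's median, give or take 0.5 kcal/mol, is what to expect at B3LYP-D3(BJ)/def2-SVP: it held in eight of ten or more of these steps. On this step itself 49.8 kcal/mol with the median added gives 47.5 kcal/mol, 0.0 kcal/mol from the 47.5 kcal/mol at B3LYP-D3(BJ)/def2-SVP: within that allowance.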